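How far along its path does the saddle point of this step lie, and where does that place it among the steps of its class?

At the reactant end of the path, before any bond has started to change, the two molecules are those on the left of this reaction: `C/[N+:5]([O-:2])=[CH:4]/c1ccc(F)cc1.FC(F)(F)[C:8]#[CH:3]>>C[N:5]1[O:2][C:8](C(F)(F)F)=[CH:3][C@H:4]1c1ccc(F)cc1`.

The step drawn here, read from left to right, is a 1,3-dipolar cycloaddition of a nitrone to an alkyne.

In the nitrone, N5 is bonded to a methyl group, to the oxygen O2, and to C4 through a double bond. N5 carries the formal positive charge and O2 the formal negative charge. C4 bears one hydrogen and a fluorophenyl group, whose fluorine stands para to the ring carbon attached to C4. In the alkyne, C3 and C8 are joined by a triple bond. C3 bears one hydrogen, and C8 bears the trifluoromethyl group.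

Two bonds form in this step. C4 of the nitrone joins C3 of the alkyne in the new bond C4-C3, and O2 joins C8 in the new bond O2-C8. The oxygen thus ends up on the alkyne carbon that bears the trifluoromethyl group, and the nitrone carbon ends up on the alkyne carbon that bears the hydrogen. C4-N5 drops to a single bond. C3-C8, drawn as a triple bond in the alkyne, is drawn as a double bond in the product. N5 and O2 are joined by a single bond as drawn on both sides of the reaction. The product carries no formal charges.

The product is a five-membered ring that runs from N5 through O2, C8, C3 and C4 and back to N5, with one double bond in the ring. Outside the ring, N5 bears the methyl group, C8 the trifluoromethyl group and C4 the fluorophenyl group. C3 and C4 each bear one hydrogen, and O2 bears nothing further. C4 is a stereocentre as drawn.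

Between the two ends of the path lies the saddle point, where the reacting atoms C4, C3, C8, O2 and N5 form a ring of five atoms.

A bond's progress is the share made of its change in Wiberg bond order from end to end of the path; the energies, electronic, in the gas phase, at B3LYP-D3(BJ)/def2-SVP, count from the complex of the two partners. This step's barrier is 14.1 kcal/mol and its reaction energy -39.7 kcal/mol. At the saddle point C4-C3 measures 2.22 Å (bond order 0.33) and O2-C8 measures 2.03 Å (bond order 0.34). There the two forming bonds have come 32% of their way on the mean; in its class, 223 steps computed alike, the median is 31% and eight of ten lie between 28% and 33%: this step lies at the upper edge of that span, within a point of its end. Cut in two at their median reaction energy, -43.3 kcal/mol, these steps part so: the more downhill half has its saddle points at a median of 29%, the other half at 32%: in this class the bonds have come less far at the saddle points of the more downhill steps; this step is of the less downhill half. Three classes computed alike, in the order of their median reaction energies, each with that median and with the median of how far the bonds have come at its saddle points: this step's own class, 223 steps: -43.3 kcal/mol, 31%; 37 steps of the kind a transfer of two hydrogens from formic acid to an imine, drawn as one step: -17.3 kcal/mol, 50%; 382 steps of the kind an azide-tetrazole ring closure: +0.9 kcal/mol, 36%. Eight of ten or more of the steps of this step's class keep within 3 points of its median; allow for as much on a next step of the class; less far the more downhill that next step is. At the more reliable ωB97M-V/def2-TZVP the median reaction energy for the azide-tetrazole ring closure would be about -5 kcal/mol in place of +0.9 kcal/mol, so over half of the steps counted for it are downhill, not uphill.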